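Notes to self on one rearrangement, all of it starting from `CO[C:6]([O:5][C@@H:2](c1ccncc1)[CH:7]=[CH2:4])=[CH2:8]`. Read the groups off the drawing. C2 carries the pyridine ring, one hydrogen, O5 and the vinyl carbon C7, and C7 is double-bonded to the methylene end C4. O5 links C2 to C6. C6 carries the methoxy group and is double-bonded to a second methylene end, C8. The chain C8, C6, O5, C2, C7, C4 thus has a double bond at each end, with the methoxy group on C6 and the pyridine ring on C2.

The reaction as drawn is `CO[C:6]([O:5][C@@H:2](c1ccncc1)[CH:7]=[CH2:4])=[CH2:8]>>CO[C:6](=[O:5])[CH2:8][CH2:4]/[CH:7]=[CH:2]/c1ccncc1`. C8-C4 forms and O5-C2 breaks. C6-O5 rises to a double bond, and C2-C7 rises to a double bond. C8-C6 and C7-C4 each drop to a single bond. The result is a methyl ester whose chain ends in an alkene bearing the pyridine ring: `COC(=O)CC/C=C/c1ccncc1` as the E-alkene, `COC(=O)CC/C=C\c1ccncc1` as the Z-alkene.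

The bonds are the same in all four paths, which therefore go by name: the chair E-alkene path, the chair Z-alkene path, the boat Z-alkene path and the boat E-alkene path. The first word names the shape of the ring of six reacting atoms at the transition state, the second the alkene delivered. Two paths reach each product.

What separates them, judging from the structures alone? The forecaster reasoned that the pyridine ring on C2 would matter most, beside the shape of the ring. It reasoned that a chair would keep the ring atoms staggered and that the pyridine ring could sit pseudo-equatorial there on its way to the E-alkene. The forecaster thought that a pseudo-axial pyridine ring in the chair would lead to the Z-alkene at a price. The forecaster judged that the eclipsing in a boat would cost more than an axial ring. The forecaster argued, mistakenly, that in a boat the pseudo-equatorial ring would lead to the Z-alkene (it leads to the E-alkene, as in the chair), and on that premise that the E-alkene boat would put the ring in the worst spot. The forecaster expected that the chair E-alkene path would have the smallest barrier, then the chair Z-alkene path, then the boat Z-alkene path, then the boat E-alkene path.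

What follows is electronic energy at ωB97M-V/def2-TZVP on geometries from B3LYP-D3(BJ)/def2-SVP in the gas phase, with each barrier counted from the reactant at its lowest located minimum, wherever nothing else is named. On the ordering of the four barriers, the blind forecast that the barriers would rise in the order the chair E-alkene path, the chair Z-alkene path, the boat Z-alkene path and the boat E-alkene path does not hold: in rising order of the barrier in electronic energy above the reactant at its lowest located minimum at ωB97M-V/def2-TZVP//B3LYP-D3(BJ)/def2-SVP in the gas phase: the chair E-alkene path, 23.0 kcal/mol; the boat E-alkene path, 25.2 kcal/mol; the chair Z-alkene path, 26.6 kcal/mol; the boat Z-alkene path, 27.7 kcal/mol.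

Now the pairs, one at a time. Between the two shapes that deliver the E-alkene, the chair E-alkene path is favoured over the boat E-alkene path, of the paths computed: the barrier in electronic energy above the reactant at its lowest located minimum at ωB97M-V/def2-TZVP//B3LYP-D3(BJ)/def2-SVP in the gas phase of the boat E-alkene path lies 2.2 kcal/mol above that of the chair E-alkene path. Between the two chair paths, the barrier in electronic energy above the reactant at its lowest located minimum at ωB97M-V/def2-TZVP//B3LYP-D3(BJ)/def2-SVP in the gas phase of the chair E-alkene path lies 3.6 kcal/mol below that of the chair Z-alkene path. Setting the chair E-alkene path beside the boat Z-alkene path, the barrier in electronic energy above the reactant at its lowest located minimum at ωB97M-V/def2-TZVP//B3LYP-D3(BJ)/def2-SVP in the gas phase of the boat Z-alkene path lies 4.7 kcal/mol above that of the chair E-alkene path. For the E-alkene pair there is also a barrier on the chair E-alkene path of 17.8 kcal/mol in electronic energy above the reactant at its lowest located minimum at B3LYP-D3(BJ)/def2-SVP in the gas phase. Its partner has a barrier on the boat E-alkene path of 19.1 kcal/mol in electronic energy above the reactant at its lowest located minimum at B3LYP-D3(BJ)/def2-SVP in the gas phase.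

Next, the transition states themselves. By bond order is meant the Wiberg bond order in the IAO basis, by charge the IAO charge, at B3LYP-D3(BJ)/def2-SVP. The transition state is early in all four paths. As for the new bond, in rising order of the length of C8-C4 at the transition state: the chair Z-alkene path, 2.60 Å, and the chair E-alkene path, 2.61 Å, and the boat Z-alkene path, 2.62 Å, about the same; the boat E-alkene path, 2.76 Å. On the chair side there is an O5-C2 distance of 1.86 Å at the transition state of the chair E-alkene path, next to an O5-C2 distance of 1.86 Å at the transition state of the chair Z-alkene path. On the boat side there is an O5-C2 distance of 1.87 Å at the transition state of the boat E-alkene path, next to an O5-C2 distance of 1.89 Å at the transition state of the boat Z-alkene path.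

How do the two changing bonds compare within each path? At the transition state of the chair E-alkene path, O5-C2 is further along than C8-C4, and at the transition state of the chair Z-alkene path, C8-C4 is less advanced than O5-C2. O5-C2 is further along than C8-C4 at the transition state of the boat E-alkene path, and at the transition state of the boat Z-alkene path, O5-C2 is further along than C8-C4.

Charges are worth a look for the E-alkene pair, at the methylene end and at the oxygen. The chair E-alkene transition state has a charge of -0.36 e on C8 at the transition state of the chair E-alkene path and a charge of -0.44 e on O5. The boat E-alkene transition state has a charge of -0.38 e on C8 at the transition state of the boat E-alkene path and a charge of -0.45 e on O5.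

Now the reaction energies. In rising order of the reaction energy in electronic energy between the reactant and the product, each at its lowest located minimum at ωB97M-V/def2-TZVP//B3LYP-D3(BJ)/def2-SVP in the gas phase: the boat E-alkene path, -38.5 kcal/mol, and the chair E-alkene path, -38.5 kcal/mol, about the same; the boat Z-alkene path, -36.8 kcal/mol, and the chair Z-alkene path, -36.8 kcal/mol, about the same. Does the reaction energy go along with the barrier here? Among the four paths, in every pair that differs in both, the lower barrier in electronic energy above the reactant at its lowest located minimum at ωB97M-V/def2-TZVP//B3LYP-D3(BJ)/def2-SVP in the gas phase goes with the lower reaction energy between the reactant and the product, each at its lowest located minimum; in two further pairs the barrier differs though the reaction energy does not.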